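The bonds that have to be made and broken carry their atom labels in the reaction: `O=[C:7]1[CH2:1]/[C:6](=C/Cc2ccccc2)[O:8]1>>O=[C:7]=[CH2:1].C(Cc1ccccc1)=[C:6]=[O:8]`. As drawn, from left to right, this step is a [2+2] cycloreversion of a 4-alkylidene beta-lactone to two ketenes.

The reactant is a single molecule built on a four-membered ring. Its ring atoms are C1, C6, C7 and O8, three carbons and one oxygen, linked in the sequence C7, C1, C6, O8 and closed by the link from O8 to C7, with all four links drawn as single bonds. C7 is a carbonyl carbon: beyond its ring bonds to C1 and O8 it carries a doubly bonded oxygen outside the ring. C1 is a methylene carbon with two hydrogens, bridging C7 and C6. O8 is the ring oxygen, with C7 and C6 as its two neighbours. C6 carries the alkylidene group: a carbon-carbon double bond runs from C6 out of the ring to a carbon with one hydrogen, and that carbon holds a benzyl group, a methylene joined to a phenyl ring. The double bond at C6, the carbonyl bond at C7 and the whole benzyl group stand unchanged on both sides of the arrow.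

Two bonds break, C1-C6 and C7-O8. They share no atom and lie opposite each other in the ring. No bond forms between atoms that were apart in the reactant. C1-C7 rises to a double bond, and O8-C6 rises to a double bond. New in the products are two cumulated units. In `[CH2:1]=[C:7]=O`, C7 bears two double bonds, one to its carbonyl oxygen and one to C1, and C1 is a methylene end. In `[O:8]=[C:6]=CCc1ccccc1`, C6 bears two double bonds, one to O8 and one to the carbon that holds the benzyl group, and O8 is a terminal oxygen.

B3LYP-D3(BJ)/def2-SVP for energies, geometries and harmonic frequencies alike, an ideal gas at 298.15 K and 1 atm; in this class one molecule passes through the saddle point, and barriers count from the reactant at its lowest located minimum. The Gibbs free energy of activation is the electronic barrier plus the changes in zero-point energy and thermal enthalpy, plus the entropy term, which is minus the temperature times the change in entropy. 48.3 kcal/mol in electronic energy, 45.5 kcal/mol in free energy: a correction of -2.8 kcal/mol. By itself the entropy term is -0.4 kcal/mol: on one molecule's way to the saddle point, translation and nearly all rotation stay as they were. In the 55 reactions counted for this class the median correction is -3.2 kcal/mol, four in five from -3.7 kcal/mol to -2.8 kcal/mol; here it lies at the upper end of that range. For a further reaction of the class: its electronic barrier less 3.2 kcal/mol, margin 0.5 kcal/mol: enough in at least four of five counted reactions. Here: 48.3 kcal/mol less 3.2 kcal/mol leaves 45.1 kcal/mol, against 45.5 kcal/mol computed: 0.4 kcal/mol apart, inside the margin.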